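In the ester `COC[C@H:4]([CH3:7])[O:5][C:9](C)=[O:6]`, C4 carries O5, one hydrogen, a methoxymethyl group and the methyl carbon C7. C7 carries H7. O5 is joined to C9, which also bears a methyl group and the doubly bonded O6. The step as drawn is `COC[C@H:4]([CH3:7])[O:5][C:9](C)=[O:6]>>COC[CH:4]=[CH2:7].C[C:9](=[O:5])[OH:6]`. As drawn, from left to right, this step is an ester pyrolysis (syn elimination of an acid from a carboxylic or carbonic ester). H7-O6 forms, while H7-C7 and C4-O5 break. In the drawn structures C7-C4 rises to a double bond, O5-C9 rises to a double bond, and C9-O6 drops to a single bond. At the transition state the reacting atoms C4, O5, C9, O6, H7 and C7 form a ring of six atoms.

The forecaster judged the hydrogen on the methyl carbon C7 to be primary and unactivated. The forecaster reasoned that the methoxymethyl group on C4 would give only a small net effect. The forecaster judged the ester group to have no special acidity at O6. The forecaster concluded that the barrier would be ordinary for an unremarkable secondary ester. The forecaster expected C4-O5 to stretch and build positive character at C4, so C4-O5 would change before H7-C7. The forecaster expected a central transition state, since the alkene and the acid would lie above the ester in energy. A single concerted stage was expected, with one transition state and no intermediate.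

For the path, what follows is electronic energy at B3LYP-D3(BJ)/def2-SVP in the gas phase wherever nothing else is named, with each barrier counted from the minimum at the reactant end of the path. Throughout, by bond order is meant the Wiberg bond order in the IAO basis, by charge the IAO charge. How many stages does the path run through? The blind forecast that the path would run in one stage holds: the path runs in one stage. Where does the transition state lie? The transition state comes at 59% of the stretch of the path in which the bonds change. The bonds to watch are H7-O6, H7-C7 and C4-O5, and at 59% of the stretch of the path in which the bonds change the electronic energy at B3LYP-D3(BJ)/def2-SVP in the gas phase is 44.6 kcal/mol above the minimum at the reactant end of the path, with H7-O6 at 1.31 Å (bond order 0.36), H7-C7 at 1.32 Å (0.47), C4-O5 at 2.08 Å (0.30). As for its position, the blind forecast that the transition state would be central holds: judged by how far the bond changes have come at the transition state, 55% on average (under 40% early, over 60% late), the transition state is central; the per cent of the stretch says where it lies on the way, which is another measure.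

Do C4-O5 and H7-C7 change together or one after the other? C4-O5 is half changed at 51% of the stretch of the path in which the bonds change, and H7-C7 is half changed at 58% of that stretch. The blind forecast that C4-O5 would change before H7-C7 along the path has the numbers leaning in its favour: they put C4-O5 ahead, though not by enough on every measure for a firm call.

How high is the barrier? The calculation gives a 48.9 kcal/mol barrier in electronic energy above the minimum at the reactant end of the path at ωB97M-V/def2-TZVP//B3LYP-D3(BJ)/def2-SVP in the gas phase. The path itself carries a 44.6 kcal/mol barrier in electronic energy above the minimum at the reactant end of the path at B3LYP-D3(BJ)/def2-SVP in the gas phase. The blind forecast of 45.0 kcal/mol for the barrier in electronic energy above the minimum at the reactant end of the path at B3LYP-D3(BJ)/def2-SVP in the gas phase was 0.4 kcal/mol too high, which counts as a hit.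

Then H7-C7 and C4-O5 come back into view: at 99% of the stretch of the path in which the bonds change the electronic energy at B3LYP-D3(BJ)/def2-SVP in the gas phase is 26.8 kcal/mol above the minimum at the reactant end of the path, with H7-O6 at 0.99 Å (bond order 0.75), H7-C7 at 1.84 Å (0.08), C4-O5 at 2.37 Å (0.04). At 99% of that stretch the path is not yet at its end: the energy there lies 11.7 kcal/mol above the minimum at the product end of the path. The step has a reaction energy of 15.1 kcal/mol in electronic energy between the minima at the two ends of the path at B3LYP-D3(BJ)/def2-SVP in the gas phase.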